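I start with what is drawn. The reactant is `C[CH:5]([C:1](=O)ON[CH:4]=[O:2])[NH2:9]`. C5 carries a methyl group, the amino nitrogen N9 and the acyl carbon C1. C1 is bonded to an oxygen, that oxygen to a nitrogen, and that nitrogen to the formyl carbon C4. C4 is doubly bonded to O2. H9 sits on N9.

Now the products: `[H]/[N:9]=[CH:5]\C` and `O=[C:1]1ON[CH:4]1[OH:2]`. I compare atom by atom. C5 and C1 end up in different molecules, so C5-C1 breaks. C1 is now joined to C4, so C1-C4 forms. That closes a four-membered ring in the second product. H9 has left nitrogen and stands on oxygen: N9-H9 breaks, O2-H9 forms. C5-N9 rises to a double bond. C4-O2 drops to a single bond. Two bonds form, two break. I trace the reacting atoms round: C1, C4, O2, H9, N9, C5, back to C1. At the saddle point that is a ring of six atoms.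

I have nothing yet for this case. What can a set of related reactions tell me? I fix what the set is.

The class is defined by the bonds that form, break and change their bond order (C1-C4 and O2-H9 form, C5-C1 and N9-H9 break, and C5-N9 and C4-O2 change their bond order), by one reactant molecule and by the RGD1 data set, computed anew at B3LYP-D3(BJ)/def2-SVP; nothing else is shared by rule. The numbers of the class are counted over 47 of the reactions of this class from the RGD1 data set that we have computed anew, each with a path of our own that joins its two ends.

Lengths come next. How long is the breaking carbon-carbon bond at those saddle points? The statistics give a median C5-C1 length of 2.38 Å at the transition states of the class, with a 10th-percentile C5-C1 length of 2.14 Å. And the new carbon-carbon bond? Its spread goes from a 10th-percentile C1-C4 length of 1.75 Å to a 90th-percentile C1-C4 length of 2.19 Å. For the hydrogen's new partner I note a median O2-H9 length of 1.57 Å.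

Now I turn these into numbers for my own reaction and set them against its optimised saddle point. For the breaking bond, the class card's estimate of 2.39 Å for C5-C1 at the transition state, made without this reaction, came out 0.03 Å too long. For the ring-closing bond, the class card's estimate of 1.97 Å for C1-C4 at the transition state, made without this reaction, came out 0.04 Å too short. On the oxygen side of the hydrogen, the class card's estimate of 1.57 Å for O2-H9 at the transition state, made without this reaction, came out 0.02 Å too short. On the nitrogen side, the class card's estimate of 1.08 Å for N9-H9 at the transition state, made without this reaction, came out 0.02 Å too long. The saddle point itself has 2.01 Å for C1-C4 and 1.59 Å for O2-H9 and 2.36 Å for C5-C1 and 1.06 Å for N9-H9 at the transition state.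

Lengths of different bonds are awkward to set side by side. Which change has come furthest? I need a measure of progress: bond orders are Wiberg bond orders in the IAO basis, at B3LYP-D3(BJ)/def2-SVP. On the carbon skeleton, at the transition state, C1-C4 is less advanced than C5-C1. Against the hydrogen transfer, C1-C4 is further along than O2-H9 at the transition state. For the two bonds to hydrogen, at the transition state, N9-H9 and O2-H9 are about equally far along. As for where the saddle point lies on the path, the transition state is central.

Now the energies. I settle the convention once: the level is ωB97M-V/def2-TZVP//B3LYP-D3(BJ)/def2-SVP in the gas phase and the energies are given in electronic energy, unless something else is named; a barrier is counted from the minimum at the reactant end of the path.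

How high is the climb across the set? My anchor is a median barrier of the class of 69.4 kcal/mol in electronic energy above the minimum at the reactant end of the path. How high for my reaction, judged from the others alone? Here the class card's estimate of 69.5 kcal/mol for the barrier in electronic energy above the minimum at the reactant end of the path at ωB97M-V/def2-TZVP//B3LYP-D3(BJ)/def2-SVP in the gas phase, made without this reaction, came out 5.4 kcal/mol too high. How good is such a number across the set? The check yields a mean absolute error of 12.1 kcal/mol for the card's own estimate of the barrier in electronic energy (the median of the other members), each member left out in turn.

Last, this reaction's own values. End to end, the path shows a reaction energy of 20.3 kcal/mol in electronic energy between the minima at the two ends of the path at ωB97M-V/def2-TZVP//B3LYP-D3(BJ)/def2-SVP in the gas phase. For the climb itself, the calculation finds a barrier of 64.1 kcal/mol in electronic energy above the minimum at the reactant end of the path at ωB97M-V/def2-TZVP//B3LYP-D3(BJ)/def2-SVP in the gas phase.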